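`C[C:7](C1CCC1)=[O+:2][BH3-:6]`

A methyl group and a cyclobutyl ring sit on C7, and the oxygen O2 next to it carries the boron B6: `C[C:7](C1CCC1)=[O+:2][BH3-:6]>>C[C@H:7](C1CCC1)[O:2][BH2:6]`. The step drawn here, read from left to right, is a hydride shift from boron to carbon in the Lewis adduct of a borane and a carbonyl compound. In the reactant, C7-O2 is drawn as a double bond, with a formal positive charge on O2 and a formal negative charge on B6, which holds three hydrogens, H6 among them. H6-C7 forms and B6-H6 breaks in the same step, with H6 passing from B6 to C7. C7-O2 drops to a single bond. The product has C7 as a stereocentre with its configuration drawn, O2 as an uncharged oxygen between C7 and B6, and B6 as an uncharged boron holding two hydrogens. The barriers told here are electronic energies, all at B3LYP-D3(BJ)/def2-SVP; the geometries are those optimised in the gas phase, and a solvent model enters by single-point energies on them; each barrier stands above the reactant at its lowest located minimum. This step's barrier is 16.4 kcal/mol in the gas phase and 19.0 kcal/mol in a conductor-like polarizable continuum model of acetonitrile: the change of medium shifts the barrier by +2.6 kcal/mol. Among the steps counted for the class, 257 in all, the shift of the barrier has +2.8 kcal/mol as its median and +2.0 kcal/mol to +3.4 kcal/mol as the span of eight in ten; this step belongs to those counted and lies within that span. If a further step of this class is in question, the barrier in the conductor-like model of acetonitrile is estimated as the one in the gas phase plus 2.8 kcal/mol; that estimate has a margin of 0.8 kcal/mol, the span's greatest distance from the median; the margin is as wide as the shift scatters in the class and says nothing of a model's accuracy. With this step's own numbers the rule reads 16.4 kcal/mol plus 2.8 kcal/mol, or 19.2 kcal/mol; computed in the conductor-like model of acetonitrile, the barrier is 19.0 kcal/mol, so that 0.2 kcal/mol lies between the two, inside the margin; without the 2.8 kcal/mol of the rule the gap is 2.6 kcal/mol.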